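`CO[C:5]1=[N:8][C@H:1](OC)[CH2:6]1>>CO[C:5](/[N:8]=[CH:1]/OC)=[CH2:6]`

`CO[C:5]1=[N:8][C@H:1](C2OCCO2)[CH2:6]1>>CO[C:5](/[N:8]=[CH:1]/C1OCCO1)=[CH2:6]`

The two reactions shown share their class: either one, taken from left to right as drawn, is a four-electron ring opening of a 1-azetine.

One change separates the two: C1 bears a methoxy group in the methoxy member and a 1,3-dioxolan-2-yl group in the 1,3-dioxolan-2-yl member. That second group is a five-membered ring with two oxygens, attached through the carbon between them; the methoxy group is attached through its oxygen.

Left-hand side, both reactions: a four-membered ring with one carbon-nitrogen double bond. Going round it, the ring atoms are C1, C6, C5 and N8, and the double bond is C5-N8. Right-hand side, both reactions: an open chain running C6, C5, N8, C1, with the four-membered ring gone.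

The bond that breaks is C6-C1. C6-C5 rises to a double bond, which makes C6 a terminal methylene. N8-C1 rises to a double bond too. C5-N8 drops to a single bond.

The changed group sits directly on C1 on both sides. On the left, C1 is a ring atom and one end of the breaking bond. On the right, C1 is the chain end, double-bonded to N8.

One definition serves both members: right-hand side less left-hand side, taken between the reactant and the product, each at its lowest located minimum; the structures of reactants and products were optimised once, in the gas phase, and both media use them; the four reaction energies are electronic energies, computed at B3LYP-D3(BJ)/def2-SVP; reaction energies are ranked with their signs, the more negative being the lower, and not ranked at 1.0 kcal/mol or less apart.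

In the gas phase, -11.1 kcal/mol is computed as the reaction energy of the methoxy member, 4.5 kcal/mol as that of the 1,3-dioxolan-2-yl member; the difference comes to 15.6 kcal/mol, and the lower value belongs to the methoxy member.

For the reaction energy in a conductor-like polarizable continuum model of toluene the calculation returns -10.4 kcal/mol for the methoxy member and 4.5 kcal/mol for the 1,3-dioxolan-2-yl member; the methoxy member's reaction energy is the lower of the two, by 14.9 kcal/mol.

Run the 1,3-dioxolan-2-yl member's reaction forwards and the methoxy member's backwards, on paper: the energy of that exchange is the 1,3-dioxolan-2-yl member's reaction energy less the methoxy member's.

On going from the gas phase to the conductor-like model of toluene the reaction energy of the methoxy member shifts by +0.7 kcal/mol, the one of the 1,3-dioxolan-2-yl member by 0.0 kcal/mol; the difference reads +15.6 kcal/mol in the gas phase and +14.9 kcal/mol in the conductor-like model of toluene and so changes by 0.7 kcal/mol.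

In this class, where 313 pairs of 264 reactions are counted, the median shift of a reaction energy is 0.5 kcal/mol in size, the median change of a difference 0.2 kcal/mol; eight in ten differences change by 0.5 kcal/mol or less; a lower member is named in the gas phase in 232 pairs; in the conductor-like model of toluene that member stays lower in 225, gives way in none, and the call is too close in 7; this pair was itself counted.

In the case of one more pair from this class, the difference in the gas phase is kept as the estimate in the conductor-like model of toluene, with 0.5 kcal/mol either way covering eight cases out of ten; the lower member stays the lower in 225 of 232 pairs that can be ranked; the 0.2 kcal/mol of a difference compares with 0.5 kcal/mol for a reaction energy on its own: at least double; the counts compare one setting with the other and give no verdict on the continuum model.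

This pair: a change of 0.7 kcal/mol in the difference, outside the 0.5 kcal/mol that covers eight pairs in ten; the methoxy member stays the lower member, in the gas phase and in the conductor-like model of toluene.

How often such an estimate holds was counted on some computed cases of the class; for further cases it may hold less often.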